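Look first at what sits on the reacting carbons in `O=[C:8]([N:6]=[N+:4]=[N-:2])[C:7]1(c2ccccc2Cl)CC1`. C8 is a carbonyl carbon: it bears a doubly bonded oxygen, the azide nitrogen N6 and the ring carbon C7. C7 is one corner of a cyclopropane and carries a phenyl ring with a chlorine on the carbon next to the point of attachment. C7 has no hydrogen: its four bonds go to C8, to the phenyl ring and to the two methylene carbons of the cyclopropane. The azide chain runs N6, N4, N2, with N6-N4 and N4-N2 drawn as double bonds, a formal plus charge on N4 and a formal minus charge on N2. The step as drawn is `O=[C:8]([N:6]=[N+:4]=[N-:2])[C:7]1(c2ccccc2Cl)CC1>>[N:2]#[N:4].O=[C:8]=[N:6][C:7]1(c2ccccc2Cl)CC1`. The step drawn here, read from left to right, is a Curtius rearrangement.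

Now read the two sides against each other. C7-C8 breaks and C7-N6 forms, so the ring carbon exchanges its carbonyl neighbour for N6. N6-N4 breaks in the same step, which parts N6 from the two end nitrogens. C8-N6 rises to a double bond. N4-N2, drawn double on the left, is drawn triple on the right: N4 and N2 leave as dinitrogen, `N#N`, and both formal charges are gone. The other product is the isocyanate `O=[C:8]=[N:6][C:7]1(c2ccccc2Cl)CC1`: C8 now bears two double bonds, to oxygen and to N6, and N6 bears C7. The cyclopropane and the chlorophenyl ring stay on C7, drawn alike on both sides.

The geometries come from B3LYP-D3(BJ)/def2-SVP; the barriers, electronic energies in the gas phase, count from the reactant at its lowest located minimum. +0.6 kcal/mol: by so much this step's barrier moves from B3LYP/def2-SVP, 39.4 kcal/mol, to B3LYP-D3(BJ)/def2-SVP, 40.0 kcal/mol. Its class, 203 steps computed alike, has a median of +0.3 kcal/mol for that change, with eight of ten from -0.2 kcal/mol to +0.6 kcal/mol: this step lies at the upper edge of that span. Between B3LYP/def2-SVP and B3LYP-D3(BJ)/def2-SVP the class's median move is small, +0.3 kcal/mol: on a next step of this class computed alike it is the allowance that counts: 0.5 kcal/mol around the barrier at B3LYP/def2-SVP with the median added, as in eight of ten or more of these steps. Held against this step: the sum, 39.7 kcal/mol, lies 0.3 kcal/mol from the barrier at B3LYP-D3(BJ)/def2-SVP, 40.0 kcal/mol: inside the allowance. B3LYP-D3(BJ)/def2-SVP puts this step's barrier too high: on the same geometries ωB97M-V/def2-TZVP gives 32.2 kcal/mol.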